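`C[C:3]([CH-:6][N+:2](C1OCCO1)=[CH2:1])=[C:4](C)[CH3:8]`

The bonds to be made and broken are H8-C1 and H8-C8, and the labels on the atoms of the step as drawn place them: `C[C:3]([CH-:6][N+:2](C1OCCO1)=[CH2:1])=[C:4](C)[CH3:8]>>C/[C:3](=[CH:6]/[N:2](C1OCCO1)[CH3:1])[C:4](C)=[CH2:8]`. As drawn, from left to right, this step is a [1,6] shift of hydrogen from a methyl group, cis to the dipole on the far carbon of the vinyl group, to the methylene end of a vinyl azomethine ylide, giving an N-methyl-1-aminodiene.

The reactant, `[CH2:1]=[N+:2]([CH-:6][C:3](C)=[C:4](C)[CH3:8])C1OCCO1`, has no net charge but carries two formal charges: plus on N2 and minus on C6. Its methylene end is C1, which holds two hydrogens and is double-bonded to N2. A dioxolane ring stands on N2, attached through the ring carbon between the two oxygens. At the far end of the vinyl group, C8 is a methyl carbon, and H8 is one of its three hydrogens.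

The product, `[CH2:8]=[C:4](C)/[C:3](C)=[CH:6]\[N:2]([CH3:1])C1OCCO1`, carries no formal charges. It is an aminodiene with N2 on C6 at one terminus of the diene, while the other terminus is the methylene carbon C8. On the product side H8-C1 is new, and C1 is now a methyl group on N2, with the former H8 as its third hydrogen. H8-C8 is gone, leaving C8 with two hydrogens. N2-C1 drops to a single bond. C4-C3 also drops to a single bond. C3-C6 rises to a double bond, and so does C8-C4. Across C3-C6, N2 and C4 stand cis as drawn.

The two reaction energies told here are taken between the reactant and the product, each at its lowest located minimum, as the product side's energy less the reactant side's; the geometries, the harmonic frequencies and the energies all come from one level, B3LYP-D3(BJ)/def2-SVP in the gas phase; the class is one in which one molecule becomes another; each species counts as an ideal gas at 1 atm, 298.15 K; what is called the entropy term is minus the temperature times the change of entropy: plus where entropy is lost, minus where it is gained. This step has an electronic reaction energy of -26.6 kcal/mol; in free energy it stands at -25.7 kcal/mol: a correction of +0.9 kcal/mol. This correction is made of +1.0 kcal/mol in zero-point energy and thermal enthalpy and -0.1 kcal/mol in the entropy term. Over all 17,607 computed steps in which one molecule becomes another, whatever their class, none larger than 26 non-hydrogen atoms, the corrections have +0.1 kcal/mol as their median, and four in five of them lie from -1.6 kcal/mol to +3.1 kcal/mol; without a class to go by, the rule by the count of molecules gives the estimate: the electronic reaction energy itself, with a margin of 3.0 kcal/mol. Counting this class alone, 127 steps give a median correction of +1.4 kcal/mol, four in five between +0.3 kcal/mol and +2.5 kcal/mol; this step's own correction lies inside that range. The class's rule gives a further step's reaction energy in free energy as its electronic reaction energy plus 1.4 kcal/mol, and its margin is 1.1 kcal/mol, that range's farthest reach from its median, which covers at least four in five of the counted steps; it is the correction's spread that the margin measures: how accurate the reaction energy is at this level is another matter; 1.1 kcal/mol on a median correction of 1.4 kcal/mol: more than half: what the class adds for a further step is the direction of the correction more than a number. This step by the count of molecules: -26.6 kcal/mol unchanged, against -25.7 kcal/mol from the calculation, a gap of 0.9 kcal/mol, inside the count's margin of 3.0 kcal/mol. With the class known, -26.6 kcal/mol plus 1.4 kcal/mol comes to -25.2 kcal/mol, which leaves 0.5 kcal/mol to the computed -25.7 kcal/mol, inside the class's margin of 1.1 kcal/mol; here the class's rule comes nearer.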